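`C[N+:3](=[CH2:1])[N-:5]C(=O)C(F)(F)F.C[CH:8]=[CH2:6]>>C[N:3]1[CH2:1][C@@H:8](C)[CH2:6][N:5]1C(=O)C(F)(F)F`

`C[N+:3](=[CH2:1])[N-:5]C(=O)C(F)(F)F.O=C[CH:8]=[CH2:6]>>C[N:3]1[CH2:1][C@H:8](C=O)[CH2:6][N:5]1C(=O)C(F)(F)F`

Read from left to right, both reactions drawn here are of one class: each is a 1,3-dipolar cycloaddition of an azomethine imine to an alkene.

The two structures differ in one group: the methyl member carries a methyl group on C8, and the formyl member carries a formyl group there. The first reactant is identical in both reactions. It is an azomethine imine in which the methylene carbon C1 is double-bonded to the positively charged N3, which also bears a methyl group, and N3 is joined to the negatively charged N5, which bears a trifluoroacetyl group. The second reactant is propene in the methyl member and propenal in the formyl member; in each, C8 is double-bonded to the terminal methylene carbon C6. Both reactions form two bonds, C1-C8 and N5-C6. Neither reaction breaks a bond outright: C1-N3 drops to a single bond, and C8-C6 drops to a single bond. C8 forms one of the new bonds, which places the changed group directly on a reacting atom. Each product holds a saturated five-membered ring of three carbons and two adjacent nitrogens. N3 keeps its methyl group and N5 its trifluoroacetyl group, and the ring carbon C8 carries the methyl group in the methyl member's product and the formyl group in the formyl member's.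

A barrier means, for both members, the height above the separated molecules; no structure is optimised anew for either level: the geometries are those of B3LYP-D3(BJ)/def2-SVP; at 1.0 kcal/mol or less a gap counts as too close to call; the barriers are given in electronic energy, in the gas phase. At M06-2X/def2-TZVP, the methyl member has a barrier of 13.4 kcal/mol and the formyl member one of 6.3 kcal/mol: the two lie 7.1 kcal/mol apart, and the formyl member has the lower barrier. The barriers at ωB97M-V/def2-TZVP are 13.1 kcal/mol for the methyl member and 6.0 kcal/mol for the formyl member; the formyl member's is the lower by 7.1 kcal/mol. The change from M06-2X/def2-TZVP to ωB97M-V/def2-TZVP moves the methyl member's barrier by -0.3 kcal/mol and the formyl member's by -0.3 kcal/mol; the gap, the formyl member's barrier less the methyl member's, stays at -7.1 kcal/mol: unchanged to the tenth. With 242 pairs of 267 reactions of this class counted, 0.7 kcal/mol is the median size of a barrier's move and 0.2 kcal/mol that of a gap's; eight of ten gaps move by 0.4 kcal/mol or less; the order that is called at M06-2X/def2-TZVP, in 189 pairs, stands at ωB97M-V/def2-TZVP in 182, is turned round in none and is too close to call in 7; the class's count takes in this pair too. Where a further pair of the class comes in, the estimate of the gap at ωB97M-V/def2-TZVP is the gap at M06-2X/def2-TZVP, to within 0.4 kcal/mol in eight cases of ten; against a gap's 0.2 kcal/mol, a barrier's own median move is 0.7 kcal/mol: twice as much or more; the 0.4 kcal/mol comes from the spread of the gaps' moves and says nothing of the error of either level. With 0.0 kcal/mol, the move of this pair's gap lies within the allowance of 0.4 kcal/mol; the formyl member has the lower barrier at M06-2X/def2-TZVP and at ωB97M-V/def2-TZVP alike: the order holds.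

How often such an estimate holds was counted on some computed cases of the class; for further cases it may hold less often.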